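Notes to self on the ring closure `C/[C:1](N)=[CH:2]\[N:5]=[CH2:9]>>C[C:1]1(N)[CH2:9][N:5]=[CH:2]1`. Start with what the drawing shows. The reactant `[CH2:9]=[N:5]/[CH:2]=[C:1](\C)N` is an open chain of four reacting atoms. C1 carries a methyl group and an amino group and is drawn with a double bond to C2. C2 is bonded to N5, and N5 is drawn with a double bond to the methylene end C9. In the product `C[C:1]1(N)[CH:2]=[N:5][CH2:9]1` the chain is closed into a four-membered ring, and C1 sits in it with four substituents, the methyl and the amino group still among them.

The bond changes as drawn: C1-C9 forms. C1-C2 drops to a single bond. C2-N5 rises to a double bond. C9-N5 drops to a single bond.

What would one expect from the structures alone? The forecaster reasoned that closing an open conjugated chain into a small ring should cost energy and conjugation, so that the product should lie above the reactant. The forecaster concluded that the transition state should therefore look like the product and come late. The forecaster thought that the amino group on C1 should push electron density toward the imine end, and that this polarisation should ease the closure. It reasoned that the cost of making the small ring should still leave a considerable climb. The forecaster argued that a single new bond with the reorganisation tied to it should give a path in one smooth stage.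

Now the calculation. Conventions to keep in mind: unless something else is named, an energy here is an electronic energy at B3LYP-D3(BJ)/def2-SVP in the gas phase, and a barrier is counted from the minimum at the reactant end of the path; bond orders are Wiberg bond orders in the IAO basis.

Walking from the reactant end, the thing to watch is the gap between the two chain ends. 24% into the stretch of the path in which the bonds change, the electronic energy at B3LYP-D3(BJ)/def2-SVP in the gas phase stands at 30.5 kcal/mol above the minimum at the reactant end of the path; C1-C9 is 2.35 Å long (bond order 0.25).

Next question: where is the top, and how high? As located on the path, the transition state comes at 47% of the stretch of the path in which the bonds change. For the climb the computed path has a barrier of 36.3 kcal/mol in electronic energy above the minimum at the reactant end of the path at B3LYP-D3(BJ)/def2-SVP in the gas phase. A single point on the same geometry comes out as a barrier of 35.0 kcal/mol in electronic energy above the minimum at the reactant end of the path at ωB97M-V/def2-TZVP//B3LYP-D3(BJ)/def2-SVP in the gas phase. On the height: the blind forecast of 35.0 kcal/mol for the barrier in electronic energy above the minimum at the reactant end of the path at B3LYP-D3(BJ)/def2-SVP in the gas phase came out 1.3 kcal/mol too low, which counts as a hit. The blind forecast that the transition state would be late does not hold: judged by how far the bond changes have come, the transition state is central.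

Past the top, look again at the new bond on the product side. 75% into the stretch of the path in which the bonds change, the electronic energy at B3LYP-D3(BJ)/def2-SVP in the gas phase stands at 28.3 kcal/mol above the minimum at the reactant end of the path; C1-C9 is 1.89 Å long (bond order 0.77).

Last item, the way the bond changes are spread along the path: the blind forecast that the path would run in one stage holds: along the path the bonds change in one stage.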